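Frontier orbital energies open this case, and they belong to two molecules: partner A is `N#C[C:2]#[N+:8][O-:3]`, which bears C2, O3 and N8, and partner B is `[S:4]=[C:9]1CCCCC1`, which bears S4 and C9. For the energies in kilocalories that come later, what follows is electronic energy at ωB97M-V/def2-TZVP on geometries from B3LYP-D3(BJ)/def2-SVP in the gas phase, with each barrier counted from the separated molecules, wherever nothing else is named. Partner A has the HOMO of partner A at -8.4 eV at B3LYP-D3(BJ)/def2-SVP and the LUMO of partner A at -2.3 eV at B3LYP-D3(BJ)/def2-SVP. Partner B has the HOMO of partner B at -5.7 eV at B3LYP-D3(BJ)/def2-SVP and the LUMO of partner B at -1.8 eV at B3LYP-D3(BJ)/def2-SVP. Which occupied orbital lies closer to the empty orbital of the other molecule? The gap from the HOMO of partner A to the LUMO of partner B at B3LYP-D3(BJ)/def2-SVP, 6.6 eV, is larger than the gap from the HOMO of partner B to the LUMO of partner A at B3LYP-D3(BJ)/def2-SVP, 3.4 eV.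

Drawn in full, the step is `N#C[C:2]#[N+:8][O-:3].C1CC[C:9](=[S:4])CC1>>N#C[C:2]1=[N:8][O:3][C:9]2(CCCCC2)[S:4]1`. The step drawn here, read from left to right, is a 1,3-dipolar cycloaddition of a nitrile oxide to a thiocarbonyl group. C2 carries the cyano group and is triple-bonded to N8, which carries O3; N8 bears the positive formal charge and O3 the negative one. S4 is double-bonded to C9, a member of a six-membered ring of carbons. Two bonds must form, C2-S4 and O3-C9, and they close a five-membered ring. S4-C9 drops to a single bond, and C2-N8 is drawn triple on the left and double on the right.

The bond orders are of Wiberg's kind, in the IAO basis and the charges are IAO charges, at B3LYP-D3(BJ)/def2-SVP. Which partner supplies electrons as the two meet? Partner B has given up 0.10 e of charge at the transition state, and partner A has taken up 0.10 e of charge at the transition state.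

How far have the new bonds come at the saddle point, and do they change at one pace? The optimised structure has 2.44 Å for C2-S4 and 2.46 Å for O3-C9 at the transition state, to be read beside C2-S4 at 1.77 Å at the product end of the path and O3-C9 at 1.45 Å. The bond order of C2-S4 at the transition state, 0.28, is larger than that of O3-C9, 0.16. C2-S4 stands at 26% of its change in bond order at the transition state, and O3-C9 stands at 17% of its change in bond order. Along the path O3-C9 lags behind C2-S4. Along the path the bonds change in one stage, and the transition state is early.

How high is the climb to this point? The calculation arrives at a 6.4 kcal/mol barrier in electronic energy above the separated molecules at ωB97M-V/def2-TZVP//B3LYP-D3(BJ)/def2-SVP in the gas phase. What does it cost to bend each partner into shape? The electronic distortion energy of partner A at B3LYP-D3(BJ)/def2-SVP in the gas phase, 15.1 kcal/mol, is larger than that of partner B, 1.9 kcal/mol. Against this cost stands an electronic interaction energy of -13.9 kcal/mol between the two distorted partners at the transition state at B3LYP-D3(BJ)/def2-SVP in the gas phase.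

Where does the step end? Its end point lies at a -49.7 kcal/mol reaction energy in electronic energy between the separate, relaxed molecules of the two sides at ωB97M-V/def2-TZVP//B3LYP-D3(BJ)/def2-SVP in the gas phase.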